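Student: How does this diene rearrange, and how high is the climb along the way?

Start with what the drawing shows. The reactant is `C#C[C@@H:9]([CH:3]=[CH2:4])[CH2:2][CH:8]=[CH2:6]`. C9 is a saturated carbon that carries three groups: an ethynyl group, the vinyl group made of C3 and C4, and the methylene C2. C2 is joined to C8, which is doubly bonded to the terminal carbon C6. Count along the chain C4, C3, C9, C2, C8, C6 and you have six carbons with an alkene at each end. The product is `C#C/[CH:9]=[CH:3]\[CH2:4][CH2:6][CH:8]=[CH2:2]`. Comparing the two drawings, C9-C2 breaks and C4-C6 forms. C3-C9 rises to a double bond, and so does C2-C8. C4-C3 drops to a single bond, and C8-C6 does likewise. In the product the ethynyl group stands directly on the new double bond. The six reacting atoms form a ring in the transition state, and its shape is a chair.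

What would one expect from the structures alone? A forecaster who saw no numbers reasoned that the ethynyl group on C9 would stabilise the allyl-type delocalisation developing at that carbon. It reasoned that a group of this kind on a carbon of the breaking bond should let C9-C2 change before C4-C6. The forecaster expected the same stabilisation to bring the barrier below that of the unsubstituted parent diene. The forecaster thought that the cyclic shift would stay a single event with no intermediate. It expected the transition state to be central.

Now walk the path. Two conventions come before any number: energies are given in electronic energy at B3LYP-D3(BJ)/def2-SVP in the gas phase, unless something else is named, and a barrier is counted from the minimum at the reactant end of the path, and the charges are IAO charges and the bond orders are of Wiberg's kind, in the IAO basis.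

The place to look is the top of the climb, where both ends of the six-membered ring are partly bonded: 49% into the stretch of the path in which the bonds change, the electronic energy at B3LYP-D3(BJ)/def2-SVP in the gas phase stands at 28.5 kcal/mol above the minimum at the reactant end of the path; C4-C6 is 2.19 Å long (bond order 0.40), C9-C2 is 2.14 Å long (0.42). On where this top lies among the bond changes: the blind forecast that the transition state would be central holds: judged by how far the bond changes have come, the transition state is central.

The two sigma bonds are the next thing to ask about. On the sequence: the forecast that C9-C2 would change before C4-C6 along the path has the numbers leaning in its favour: the bond orders at the top put the breaking of C9-C2 ahead, though not by enough on every measure for a firm call.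

Next, look at the product end, with an eye on the distance between C9 and C2 and on the new link between the former alkene ends: 99% into the stretch of the path in which the bonds change, the electronic energy at B3LYP-D3(BJ)/def2-SVP in the gas phase stands at 5.7 kcal/mol above the minimum at the reactant end of the path; C4-C6 is 1.62 Å long (bond order 0.92), C9-C2 is 2.61 Å long (0.04). On the number of stages between the two ends: the blind forecast that the path would run in one stage holds: the path runs in one stage.

That leaves the height you asked about. For the climb the calculation gives a 28.5 kcal/mol barrier in electronic energy above the minimum at the reactant end of the path at B3LYP-D3(BJ)/def2-SVP in the gas phase. A second energy evaluation on the same geometries gives a 35.9 kcal/mol barrier in electronic energy above the minimum at the reactant end of the path at ωB97M-V/def2-TZVP//B3LYP-D3(BJ)/def2-SVP in the gas phase. On the height: the blind forecast of 30.0 kcal/mol for the barrier in electronic energy above the minimum at the reactant end of the path at B3LYP-D3(BJ)/def2-SVP in the gas phase came out 1.5 kcal/mol too high, which counts as a hit.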